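The problem as it is set: take the step `[O-]C(O[CH3:4])=[C+:1][OH:2]>>O=C1O[CH2:4][C@@H:1]1[OH:2]`, in which the reactant `[CH3:4]OC([O-])=[C+:1][OH:2]` closes to the single product `O=C1O[CH2:4][C@@H:1]1[OH:2]`. How high is the barrier above the reactant, and which of C4-H4 and C1-C4 is further along at the transition state? The convention for the answer comes next. The saddle point and the energies at ωB97X-D3/def2-TZVP are those of the data set of Grambow, Pattanaik and Green: electronic energies in the gas phase, each side as the set optimised it. The set checked that the motion of the imaginary mode fits the bonds that change and reports no path followed down from the saddle point. Bond orders (Wiberg, IAO basis) and IAO charges are ours, at B3LYP-D3(BJ)/def2-SVP on the set's geometries, as is any energy named at that level. The set lists the step the other way round, so the barrier at the set's level is counted from the set's energies of the saddle point and of the side told here as the reactant.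

The solution begins with the drawn structures. In the reactant C1 carries the hydroxyl oxygen O2 and a formal positive charge, and C4 is the methyl carbon on the ester oxygen, with H4 as one of its hydrogens. In the product C1 holds the former H4 and is bonded to C4, so a four-membered lactone ring has closed. Between the two pictures C4-H4 breaks, C1-H4 forms and C1-C4 forms. The three reacting atoms C1, C4 and H4 make a ring of three atoms at the saddle point.

What would one say from the structures alone? The forecaster reasoned that C1 is a carbene carbon tamed by the lone pair of its hydroxyl group, and that this should make an insertion costly. It reasoned that the oxygen on C4 should make H4 a good hydride donor, which should help. The forecaster thought that closing so small a ring should cost energy, so it expected the barrier to be raised further. For the geometry, H4 was expected to sit roughly between the two carbons and somewhat closer to C1.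

Now the height of the climb. The calculation gives a barrier of 19.0 kcal/mol above the reactant. The blind forecast of 27.0 kcal/mol for the barrier came out 8.0 kcal/mol too high. The other side of the hill is described by a reaction energy that comes to -51.2 kcal/mol. The way back has a 70.3 kcal/mol reverse barrier above the product.

Where does H4 sit? The optimised saddle point shows C4-H4 at 1.34 Å and C1-H4 at 1.26 Å and C1-C4 at 2.08 Å at the transition state. On the breaking bond, the forecast of 1.34 Å for C4-H4 came out exactly right, which counts as a hit. For the new bond to hydrogen: the forecast of 1.32 Å for C1-H4 came out 0.06 Å too long, which counts as a hit.

How far has each bond come? In shares of bond order, C4-H4 has made 60% of its change in bond order, and C1-C4 has made 42% of its change in bond order. That settles the second question: C4-H4 is further along than C1-C4 at the transition state.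

Answer: a barrier of 19.0 kcal/mol above the reactant at ωB97X-D3/def2-TZVP; C4-H4 further along than C1-C4 at the transition state.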